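The forecaster saw two drawn structures, the bonds that change and the question asked. It saw no energy, no length and no bond order from any calculation.

What do the drawings show? The reactant `[H]/N=[N+:4]1/C([O-])=[C:9](C)[C@@H:3]1O` is a four-membered ring. Its members are N4, a carbon bearing a negatively charged oxygen, the methyl-bearing C9 and the hydroxyl-bearing C3. N4 carries a formal positive charge and an exocyclic double bond to a further nitrogen. The product `[H]/N=[N:4]/C(=O)/[C:9](C)=[CH:3]/O` is an open chain without formal charges. On the way, C3-N4 breaks and C9-C3 rises to a double bond, while the negatively charged oxygen becomes a carbonyl oxygen and the double bond between its carbon and C9 drops to a single bond.

How high should the barrier be? The forecaster reasoned that opening the small ring would release energy and that the two formal charges would cancel. It thought that the positively charged nitrogen would leave C3 readily. In the forecaster's view the hydroxyl oxygen on C3 could steady any cationic character arising as the bond stretches. The new carbonyl group was expected to profit from conjugation with the nitrogen-nitrogen double bond. The forecaster concluded that a barrier under the usual pericyclic values should follow.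

Where on the path should the transition state lie? The forecaster argued that so strongly energy-releasing an opening should reach its saddle point early. It expected the breaking bond to be stretched only moderately beyond its length in the ring.

Now to the computed geometry. In the optimised ring the calculation has C3-N4 at 1.51 Å at the reactant end of the path. The saddle point, in which the reacting atoms form a ring of four atoms, carries a single imaginary frequency of 294i cm-1 and shows C3-N4 at 1.90 Å at the transition state. On this distance, the forecast of 1.95 Å for C3-N4 was 0.05 Å too long, which counts as a hit.

How far has the bonding changed at that point? A word on definitions comes beforehand: charges are IAO charges and bond orders are Wiberg bond orders in the IAO basis, at B3LYP-D3(BJ)/def2-SVP. The saddle point has a C3-N4 bond order of 0.48 at the transition state and a C9-C3 bond order of 1.16. In terms of progress, C3-N4 stands at 44% of its change in bond order. The charges at the two ends of the breaking bond can be followed as well. N4 goes from 0.09 e on N4 at the reactant end of the path to -0.02 e on N4 at the transition state. C3 goes from 0.17 e on C3 at the reactant end of the path to 0.16 e on C3 at the transition state. As for the course of the opening, the path has a single stage. Concerning the place of the saddle point on the path, the blind forecast that the transition state would be early does not hold: this is a central transition state.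

What does the opening cost, and what does it give back? For the energies, what follows is electronic energy at ωB97M-V/def2-TZVP on geometries from B3LYP-D3(BJ)/def2-SVP in the gas phase wherever nothing else is named, with each barrier counted from the minimum at the reactant end of the path. The opening comes with a reaction energy of -26.6 kcal/mol in electronic energy between the minima at the two ends of the path at ωB97M-V/def2-TZVP//B3LYP-D3(BJ)/def2-SVP in the gas phase. The climb to the saddle point comes out as an 11.0 kcal/mol barrier in electronic energy above the minimum at the reactant end of the path at ωB97M-V/def2-TZVP//B3LYP-D3(BJ)/def2-SVP in the gas phase. The blind forecast of 8.0 kcal/mol for the barrier in electronic energy above the minimum at the reactant end of the path at ωB97M-V/def2-TZVP//B3LYP-D3(BJ)/def2-SVP in the gas phase was 3.0 kcal/mol too low.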